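`CO[C:7](=O)[C@@:1]1(C)[CH:9]=[CH:6][C:5](c2ccc(F)cc2)=[CH:3]1`

I have to make C7-C9 and break C7-C1 in `CO[C:7](=O)[C@@:1]1(C)[CH:9]=[CH:6][C:5](c2ccc(F)cc2)=[CH:3]1>>CO[C:7](=O)[C@@H:9]1[C:1](C)=[CH:3][C:5](c2ccc(F)cc2)=[CH:6]1`. C7 is the carbonyl carbon of the ester group. It keeps both of its oxygens on either side of the arrow, and the methoxy group stays on it. On the left C7 stands on C1, which also carries the methyl group. On the right C7 stands on C9. The ring has five carbon atoms. Going round it, I read C1, C9, C6, C5, C3. C1 and C9 are neighbours. The ester group has to go from C1 to C9, one ring position along, and the methyl group stays on C1. The fluorophenyl group stays on C5. C9 keeps its hydrogen, and so do C3 and C6. The saturated ring carbon is C1 on the left and C9 on the right. Each of them bears four different groups on its own side of the arrow.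

Now the double bonds. C9-C6 drops to a single bond. C5-C3 drops to a single bond. C1-C3 rises to a double bond. C6-C5 rises to a double bond. C5 holds one ring double bond on each side of the arrow, to C3 on the left and to C6 on the right. That is my bookkeeping, and I commit to it. As drawn, from left to right, this step is a [1,5]-sigmatropic shift of an acyl group around a cyclopentadiene ring.

Two things stay open, and I take them in turn. Now the path itself. Energies are given in electronic energy at B3LYP-D3(BJ)/def2-SVP in the gas phase, unless something else is named, and a barrier is counted from the minimum at the reactant end of the path. The charges are IAO charges and the bond orders are of Wiberg's kind, in the IAO basis.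

I look at C7 and its two bonds, C7-C9 and C7-C1. At 2% of the stretch of the path in which the bonds change the electronic energy at B3LYP-D3(BJ)/def2-SVP in the gas phase is 6.8 kcal/mol above the minimum at the reactant end of the path, with C7-C9 at 2.27 Å (bond order 0.05), C7-C1 at 1.56 Å (0.87).

How high is the barrier? The calculation gives a 28.3 kcal/mol barrier in electronic energy above the minimum at the reactant end of the path at B3LYP-D3(BJ)/def2-SVP in the gas phase. Beside it stands a 30.8 kcal/mol barrier in electronic energy above the minimum at the reactant end of the path at ωB97M-V/def2-TZVP//B3LYP-D3(BJ)/def2-SVP in the gas phase.

Where does the transition state lie? The transition state lies at 52% of the stretch of the path in which the bonds change.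

How far have the two bonds changed by then? The two forming and breaking bonds have made 50% of their change in bond order at the transition state, on average: by that measure (under 40% early, over 60% late) it is central; where it lies on the way, in per cent of the stretch, is another measure. The path has a single stage.

Back to C7 and its two bonds. At 74% of the stretch of the path in which the bonds change the electronic energy at B3LYP-D3(BJ)/def2-SVP in the gas phase is 16.1 kcal/mol above the minimum at the reactant end of the path, with C7-C9 at 1.67 Å (bond order 0.78), C7-C1 at 2.12 Å (0.12). At 74% of that stretch the path is not yet at its end: the energy there lies 19.8 kcal/mol above the minimum at the product end of the path. The step has a -3.7 kcal/mol reaction energy in electronic energy between the minima at the two ends of the path at B3LYP-D3(BJ)/def2-SVP in the gas phase.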